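`[Rh+2:1]<-1<-2<-3<-4(<-[c]5([c]1([c]4(C)[c-]2([c]53C)C)C)C)([O:6]C(=[O:4])C(C)(C)C)<-[n:5]1c(cc([nH]c1=O)-c1ccc(cc1OC)OC)-c1[cH:3]c(N(C)C)ncc1`

Three groups sit next to the metal, and the third, a pyrimidinone held through N5, carries the pyridine ring that reacts. The step reads as follows: `[Rh+2:1]<-1<-2<-3<-4(<-[c]5([c]1([c]4(C)[c-]2([c]53C)C)C)C)([O:6]C(=[O:4])C(C)(C)C)<-[n:5]1c(cc([nH]c1=O)-c1ccc(cc1OC)OC)-c1[cH:3]c(N(C)C)ncc1>>[Rh+2:1]1<-2<-3<-4<-5(<-[O:6]=C(C(C)(C)C)[OH:4])(<-[n:5]6c(cc([nH]c6=O)-c6c(cc(OC)cc6)OC)-c6[c:3]1c(ncc6)N(C)C)<-[c]1([c-]2(C)[c]5(C)[c]3(C)[c]14C)C`.

At the start Rh1 holds pentamethylcyclopentadienyl and pivalate. The pyrimidinone also bears a dimethoxyphenyl ring, and C3 lies on the pyridine ring beside the carbon with the dimethylamino group. The step is a metalation of an aromatic carbon by rhodium, with the proton passed to a bound carboxylate. In the drawing Rh1-C3 and H3-O4 form while C3-H3 breaks. The new five-membered ring holds Rh1, N5, C3 and the two carbons between them. The origin of energies and geometries is OrbMol v2 (a neural network potential). At the start C3 is within reach of Rh1, a contact that is not drawn. This is one step of the cycle, from a complex taken as formed. The start is the form with one arm of the carboxylate free, and the cost of getting there from the chelate is not counted.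

The forecaster was given a note on the starting form, the drawing and the kind of step, and no number. It took the centre for a cationic half-sandwich whose electron-rich ring tempered its electrophilicity, while the overall positive charge kept it eager for the carbon-hydrogen bond. With the pivalate held through one oxygen, it reasoned, the free O4 could swing towards H3 without an arm having to detach, and the contact between C3 and the metal meant that the costly opening of a site had already been paid. The barrier ought then to reflect mainly the proton transfer and the loss of the weak metal-arene contact, helped by a good internal base and by charge neutralisation at O4 in the gas phase. Against this it set the electron-poor pyridine ring, only partly fed by the dimethylamino group, and the twist that this crowding group had to make as the metallacycle formed, and it judged that these pushed the barrier up moderately. It pictured a saddle point late in metal-carbon bonding, with that distance only slightly beyond a finished bond and the proton roughly midway between C3 and O4, slightly nearer carbon.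

OrbMol v2 approximates ωB97M-V/def2-TZVPD; a small network taught at that level on like steps corrected the electronic energies. The complex is a singly charged cation, computed without a counterion. Gas-phase electronic energy is meant, measured from the first minimum. The path passes through a saddle point 9.6 kcal/mol above the start. The path began from a single initial conformer. The guess of 13.0 kcal/mol for the barrier was 3.4 kcal/mol too high. The end lies at 0.8 kcal/mol against the start, which counts as level. The electronic energies include no zero-point energy, and a hydrogen moves in this step.

Rh1-C3 is 2.43 Å at the start, 2.21 Å at the saddle and 2.08 Å at the end. On Rh1-C3 in the transition structure the forecaster said 2.22 Å, which is 0.01 Å too long. At the start C3-H3 is 1.09 Å, at the saddle point 1.38 Å. The forecast of 1.37 Å for C3-H3 at the saddle was 0.01 Å too short. H3-O4 runs from 1.25 Å at the transition state to 0.99 Å at the end. The guess that the proton would sit slightly nearer carbon at the saddle did not hold, as it lies nearer O4. At the transition state the angle C3-H3-O4 comes to 173°. At the start Rh1-O6 is 2.07 Å, at the saddle point 2.11 Å, at the end 2.17 Å. The angle N5-Rh1-C3 is 76° at the transition state and 78° at the end, and at the saddle point the angle O6-Rh1-C3 comes to 95°.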